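The forecaster thought at once of a shift of the formyl group along a three-carbon chain. The drawn structures give the frame. In `C/[CH:5]=[CH:3]\[C@H:2](C)[CH:6]=O` the aldehyde carbon C6 is bonded to C2, and C2 is joined through C3 to C5. In `C[C@H:5]([CH:6]=O)/[CH:3]=[CH:2]/C` the same formyl carbon sits on C5. C2-C6 breaks and C6-C5 forms. C3-C5 drops to a single bond and C2-C3 rises to a double bond. The reacting atoms C2, C3, C5 and C6 close a ring of four atoms at the transition state. Each of the two end carbons of the chain, C2 and C5, carries one methyl group.

The forecaster reasoned that the two ends of the chain are almost mirror images of each other. Reactant and product should therefore lie close in energy. It reasoned that the methyl groups would support radical character at both ends alike, and that they would give no ground for asymmetry. The transition state was thus expected to be central, with both partial bonds of the same length. The forecaster pictured the formyl carbon as only weakly bound to either end at that point. It argued that the geometry of such a shift would force poor orbital overlap, so that the old bond should have to stretch a good way ahead of any strength in the new one. The carbonyl group was thought to help somewhat by taking up spin in the departing fragment. The forecaster concluded that both contacts would be long and the climb a demanding one.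

The geometry comes next. In the starting aldehyde the optimised structure has a C2-C6 distance of 1.52 Å at the reactant end of the path. At the saddle point the same contact appears as a C2-C6 distance of 2.08 Å at the transition state. For this bond, the forecast of 2.25 Å for C2-C6 was 0.17 Å too long. On the other side of the ring the calculation finds a C6-C5 distance of 2.08 Å. The forecast of 2.25 Å for C6-C5 was 0.17 Å too long. The bond ends as a C6-C5 distance of 1.52 Å at the product end of the path. The saddle point carries a single imaginary frequency of 760i cm-1; within that mode, C6-C5 makes up 52% of the stretching of the two forming and breaking bonds in the imaginary mode.

How far has each bond come? A convention is needed here: the charges are IAO charges and the bond orders are of Wiberg's kind, in the IAO basis, at B3LYP-D3(BJ)/def2-SVP. The ring shows a C2-C6 bond order of 0.41 at the transition state and a C6-C5 bond order of 0.41. Along the chain stand a C2-C3 bond order of 1.30 and a C3-C5 bond order of 1.26. Expressed as progress, C2-C6 has covered 59% of the way to its product bond order, and C6-C5 has covered 41% of the way to its product bond order. On average the two forming and breaking bonds stand at 50% of their change in bond order. As to where the saddle point lies between the two minima, the blind forecast that the transition state would be central holds: the transition state is central.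

The energies remain, and they also need a convention: barriers are counted from the minimum at the reactant end of the path; unless something else is named they are given in electronic energy, in the gas phase, at ωB97M-V/def2-TZVP//B3LYP-D3(BJ)/def2-SVP. The two aldehydes are linked by a reaction energy of -0.8 kcal/mol in electronic energy between the minima at the two ends of the path at ωB97M-V/def2-TZVP//B3LYP-D3(BJ)/def2-SVP in the gas phase. The height of the saddle point was evaluated with three functionals: on the geometries optimised at B3LYP-D3(BJ)/def2-SVP, the saddle point's and those of the minima on both sides, the barrier in electronic energy above the minimum at the reactant end of the path in the gas phase comes to 59.3 kcal/mol at B3LYP-D3(BJ)/def2-SVP, 60.7 kcal/mol at M06-2X/def2-TZVP and 62.8 kcal/mol at ωB97M-V/def2-TZVP. On that height, the blind forecast of 46.0 kcal/mol for the barrier in electronic energy above the minimum at the reactant end of the path at ωB97M-V/def2-TZVP//B3LYP-D3(BJ)/def2-SVP in the gas phase was 16.8 kcal/mol too low.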